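`C[C:9](=O)[CH:2](O)/[C:4](O)=[CH:7]\C`

Let us put the molecule on the board and see what sits where. C2 carries a hydroxyl group and is bonded to C9, the carbonyl carbon of an acetyl group. Next to C2 stands C4, which carries a second hydroxyl group and a double bond to C7, and C7 carries a methyl group. The step we want to think through is `C[C:9](=O)[CH:2](O)/[C:4](O)=[CH:7]\C>>C[C:9](=O)[CH:7](C)/[C:4](O)=[CH:2]\O`.

Reading the two sides against each other, we see the acetyl group leave C2 and arrive at C7. So C2-C9 breaks and C9-C7 forms. In the drawing, C2-C4 rises to a double bond and C4-C7 drops to a single bond.

What might we ask of such a shift? From these structures the forecaster reasoned that a thermal shift of a carbon group across C2, C4 and C7 would be electronically unfavorable and that the barrier should be high. It pictured a single cyclic transition state with C9 bridging C2 and C7. It reasoned that the old bond would have to loosen before the new one was well developed, so it expected the departure from C2 to run ahead of the arrival at C7. It expected both changes to fall within one continuous stage with no intermediate. The transition state should sit midway, neither early nor late.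

Now we need two conventions on the board. Barriers are counted from the minimum at the reactant end of the path; unless something else is named they are given in electronic energy, in the gas phase, at B3LYP-D3(BJ)/def2-SVP. Charges are IAO charges and bond orders are Wiberg bond orders in the IAO basis.

Where on the path does the transition state lie? The transition state comes at 50% of the stretch of the path in which the bonds change. For the bonds at C9, 50% into the stretch of the path in which the bonds change, the electronic energy at B3LYP-D3(BJ)/def2-SVP in the gas phase stands at 48.5 kcal/mol above the minimum at the reactant end of the path; C9-C7 is 1.99 Å long (bond order 0.48), C2-C9 is 1.96 Å long (0.49). The blind forecast that the transition state would be central holds: judged by how far the bond changes have come, the transition state is central.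

How do C9-C7 and C2-C9 stand against each other at the transition state? At the transition state, C9-C7 and C2-C9 are about equally far along. C9-C7 reaches half of its change at 51% of the stretch of the path in which the bonds change, and C2-C9 reaches half of its change at 51% of that stretch. As to the sequence, the blind forecast that C2-C9 would change before C9-C7 along the path stays open: the calculation does not settle it. For the course of the whole path, the forecast that the path would run in one stage holds: the path runs in one stage.

How high is the climb? The calculation gives a barrier of 48.5 kcal/mol in electronic energy above the minimum at the reactant end of the path at B3LYP-D3(BJ)/def2-SVP in the gas phase. Beside it stands a barrier of 52.4 kcal/mol in electronic energy above the minimum at the reactant end of the path at ωB97M-V/def2-TZVP//B3LYP-D3(BJ)/def2-SVP in the gas phase. The blind forecast of 43.0 kcal/mol for the barrier in electronic energy above the minimum at the reactant end of the path at B3LYP-D3(BJ)/def2-SVP in the gas phase lies 5.5 kcal/mol under the calculated value.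

Next we read C9-C7 and C2-C9 once more. 99% into the stretch of the path in which the bonds change, the electronic energy at B3LYP-D3(BJ)/def2-SVP in the gas phase stands at 11.7 kcal/mol above the minimum at the reactant end of the path; C9-C7 is 1.55 Å long (bond order 0.93), C2-C9 is 2.45 Å long (0.09). We add that the point at 99% of that stretch is not the path's end: its energy stands 15.1 kcal/mol above the minimum at the product end of the path. For the whole step the calculation finds a reaction energy in electronic energy between the minima at the two ends of the path at B3LYP-D3(BJ)/def2-SVP in the gas phase that comes to -3.4 kcal/mol.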